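`c1cc[c:9]([Cl:5])[c:4]([cH:6]1)-[c:1]1[n:3]c(C(=O)NC(C)(C)C)cc2ccc[cH:7][c:2]12`

Both sides of this step hold the same bonds, the same isoquinoline and the same amide with its tert-butyl group; only the ring on C1 ends up turned. Here is the molecule: `c1cc[c:9]([Cl:5])[c:4]([cH:6]1)-[c:1]1[n:3]c(C(=O)NC(C)(C)C)cc2ccc[cH:7][c:2]12`. The moving part is the chlorinated phenyl ring on the carbon beside the ring nitrogen, and it swings about C1-C4. The motion is a biaryl-type turn through the plane. Of the four atoms beside the axis, C9 bears a chlorine, C6 bears a hydrogen, C2 belongs to a fused ring and N3 is bare. Both geometries and energies rest on a neural network potential named OrbMol v2.

The forecaster looked at the peri hydrogen H7 and the chlorine on the aryl ring and reasoned that together they held that ring far out of the isoquinoline plane, with the open nitrogen side allowing some relaxation and conjugation across C1-C4 tugging gently toward flatness. The forecaster took the form with chlorine beside the small nitrogen and H6 against H7 as the easier of the flat arrangements. The hydrogen contact at the peri position seemed the harsher source of the barrier, tighter than in an ordinary biaryl, and the chlorine pressing on N3, with its lone pairs repelling the nitrogen lone pair, came second. Splaying the C1-C4 bond looked like limited relief, since bending away from H7 drove chlorine into N3 and bending the other way worsened the hydrogen contact. The forecaster therefore pictured both rings buckling and the exocyclic angles opening somewhat. Regained conjugation at the flat point counted as partial compensation only, and the distant amide and tert-butyl group were judged passive.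

Energy first. Barriers start from the starting minimum, in gas-phase electronic energy, where nothing else is named. The turn costs a 17.6 kcal/mol barrier in electronic energy and a barrier of 18.7 kcal/mol in free energy at 298 K, Grimme's treatment of low modes. One initial conformer underlies the barrier. The guess for the barrier in electronic energy, 11.5 kcal/mol, lay 6.1 kcal/mol too low. The potential imitates ωB97M-V/def2-TZVPD. The end minus the start comes to 0.0 kcal/mol in electronic energy, and the two count as level, and the free energy of the step at 298 K comes to 0.1 kcal/mol.

Now the shape, which you can follow on a model with the isoquinoline held still. The twist of one ring against the other moves from about 75° through 11° at the top of the barrier to about 70°. On the twist at the start the forecaster offered 70°, which is about 5° too narrow. At the top of the barrier C2 faces C6 and N3 faces C9, and at the top of the barrier the dihedral angle C2-C1-C4-C9 comes to 166°. Keep each edge of the molecule in view as the ring swings past. On the edge where C2 faces C6, the closest contact at the top of the barrier is H7···H6 at 1.64 Å. At the top of the barrier, where N3 meets C9, N3···Cl5 is down to 2.81 Å. The bond that turns and the angle beside it finish the picture. In the starting form C1-C4 is 1.49 Å, at the top of the barrier 1.51 Å, in the final form 1.49 Å. In the starting form the angle N3-C1-C4 is 117°, at the top of the barrier 114°, in the final form 116°. Keep the limits of this work in mind when you use these figures. Only this passage was computed, not the one that brings C2 past C9.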